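`FC(F)[c:2]1nc[cH:8][n:7][n:9]1.CC(=O)C(C)(C)[C:6]#[CH:5]`

Which bonds have to be made, and which broken? C2-C5 and C8-C6 have to form, and C2-N9 and N7-C8 have to break, in this reaction: `FC(F)[c:2]1nc[cH:8][n:7][n:9]1.CC(=O)C(C)(C)[C:6]#[CH:5]>>CC(=O)C(C)(C)[c:6]1[cH:8]cn[c:2](C(F)F)[cH:5]1.[N:7]#[N:9]`. The step drawn here, read from left to right, is a Diels-Alder reaction of a triazine or pyridazine with an alkyne in which dinitrogen leaves in the same kinetic step. From the saddle point the path followed at this level leads down to the aromatic ring and dinitrogen; at the bicyclic adduct's geometry, far below the saddle point, it crosses a nearly flat shelf, falling only a little, without stopping at a minimum: on this path cycloaddition and loss of dinitrogen are one step.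

What is the first molecule? `FC(F)[c:2]1nc[cH:8][n:7][n:9]1` is a triazine, a six-membered ring of three nitrogen atoms and three carbon atoms, with N9 and N7 as neighbours. C2 is joined to N9 and C8 to N7, which places C2 and C8 across the ring from each other.

What sits on those two ring carbons? C2 carries a difluoromethyl group, and its other ring neighbour is the third nitrogen. C8 carries one hydrogen, and its other ring neighbour is the one ring carbon that bears no label.

What is the second molecule? `[CH:5]#[C:6]C(C)(C)C(C)=O` is a terminal alkyne with C5-C6 as its triple bond. C5 is the end carbon and bears one hydrogen. C6 bears a quaternary carbon that holds two methyl groups and an acetyl group.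

Which end of the alkyne meets which ring carbon? The hydrogen-bearing end meets the ring carbon with the difluoromethyl group, and the substituted end meets the ring carbon with the hydrogen.

What comes out? `CC(=O)C(C)(C)[c:6]1[cH:8]cn[c:2](C(F)F)[cH:5]1` is a pyridine, a new six-membered ring with one nitrogen atom, and C5 now stands in it between C2 and C6. N7 and N9 leave the ring as `N#N`, joined by a triple bond.

The geometries come from B3LYP-D3(BJ)/def2-SVP; the barriers, electronic energies in the gas phase, count from the separated molecules. From M06-2X/def2-TZVP to ωB97M-V/def2-TZVP this step's barrier goes from 19.4 kcal/mol to 19.2 kcal/mol: by -0.2 kcal/mol. Computed alike, 296 steps of its class show a median move of -0.5 kcal/mol; eight of ten moves range from -1.0 kcal/mol to -0.1 kcal/mol: this step lies inside that span. The class's median move is small, -0.5 kcal/mol, so it is the allowance that counts; for a next step computed alike expect the barrier at ωB97M-V/def2-TZVP within 0.5 kcal/mol of its barrier at M06-2X/def2-TZVP plus the class's median: in the class itself that held for eight of ten or more of the steps. Taken as it is, this step's barrier at M06-2X/def2-TZVP misses the one at ωB97M-V/def2-TZVP by 0.2 kcal/mol; the class's median added gives a sum of 18.9 kcal/mol, 0.3 kcal/mol away: within the allowance; for this one step adding the median widens the miss. This step is itself among the 296 steps counted.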